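The groups at the reacting atoms can be read straight from the drawing of the step, `Fc1cc(F)cc(-c2ccccc2[C:4]2=[CH:3][C:9](=[O:5])[C:6](=[O:10])[O:8]2)c1>>Fc1cc(F)cc(-c2ccccc2[C:4]([CH:3]=[C:9]=[O:5])=[O:8])c1.[C-:6]#[O+:10]`. The reactant `[O:5]=[C:9]1[CH:3]=[C:4](c2ccccc2-c2cc(F)cc(F)c2)[O:8][C:6]1=[O:10]` is built on a five-membered ring of C4, C3, C9, C6 and O8. C4 carries the one carbon substituent on that ring, a phenyl ring, and an ortho position of this phenyl ring carries a second phenyl ring with two fluorines, each meta to the bond between the two aryl rings. The fluorines thus stand on the outer aryl ring. C3, next to C4, bears a single hydrogen and is joined to C4 by the one carbon-carbon double bond of the ring. C9 and C6 stand side by side in the ring, each a carbonyl carbon, C9 bearing O5 and C6 bearing O10. O8 is the ring oxygen, bonded to C4 on one side and to C6 on the other.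

As drawn, from left to right, this step is a loss of carbon monoxide from a furan-2,3-dione to an alpha-oxoketene.

Two bonds break in this step, O8-C6 and C6-C9, and both of them belong to C6. C6 and O10 leave the ring as carbon monoxide, `[C-:6]#[O+:10]`, and C6-O10, drawn double in the ring, is drawn triple in that molecule. No bond forms between atoms that are apart in the reactant. What is left of the ring is the open chain of the alpha-oxoketene `[O:5]=[C:9]=[CH:3][C:4](=[O:8])c1ccccc1-c1cc(F)cc(F)c1`, with its atoms in the order O8, C4, C3, C9, O5. Along this chain the remaining changes can be read link by link. O8-C4 rises to a double bond, and C4 is then a ketone carbon. C3-C4 drops to a single bond. C9-C3 rises to a double bond, and C9, with O5 on it, is then the central carbon of the ketene unit. The aryl group stays on C4 in the product, and the hydrogen stays on C3.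

How far a bond has come means the share that it has made of its change in Wiberg bond order between the path's two ends; energies are electronic, at B3LYP-D3(BJ)/def2-SVP, in the gas phase, counted from the minimum at the reactant end of the path. 27.7 kcal/mol is the barrier, +17.3 kcal/mol the reaction energy. The saddle point in numbers: O8-C6 2.07 Å (bond order 0.25) and C6-C9 2.07 Å (bond order 0.37). The 158 steps of its class, computed alike, have a median of 69% for how far the two breaking bonds have come at the saddle point, and eight of ten lie between 65% and 74%; here it is 67% on the mean: this step lies inside that span. Halved at the median of their reaction energies, +18.8 kcal/mol, these steps show a median of 67% at the saddle points of the less uphill half and of 72% in the other half: in this class the bonds have come less far at the saddle points of the less uphill steps; this step is of the less uphill half. Beside two other classes computed alike, from the most downhill on, each with its median reaction energy and the median of how far the bonds have come at its saddle points: a 1,3-dipolar cycloaddition of a nitrile ylide to an alkene, 166 steps: -61.9 kcal/mol, 23%; a transfer of two hydrogens from formic acid to an imine, drawn as one step, 37 steps: -17.3 kcal/mol, 50%; this step's class, 158 steps: +18.8 kcal/mol, 69%. In 78 of every 100 steps of this step's class the bond that stands in O8-C6's place is further along at the saddle point than the one in C6-C9's, in 0 the other way round; in 22 the two are level or no call can be made; in this step O8-C6 is the further along. Within 5 points of the median of this step's class: there lie eight of ten or more of its steps, and so much a next step of the class has to allow for; less far the less uphill that next step is. At the more reliable ωB97M-V/def2-TZVP the median reaction energy for the 1,3-dipolar cycloaddition of a nitrile ylide to an alkene would be about -70 kcal/mol in place of -61.9 kcal/mol.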